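Groups at the reacting atoms, as drawn in `CC[n:3]1[n:7][c:5](-c2ccc([N+](=O)[O-])cc2)[o:9][c:6]1=O>>CC[N-:3][N+:7]#[C:5]c1ccc([N+](=O)[O-])cc1.O=[C:6]=[O:9]`: N3 carries an ethyl group, and C5 carries a phenyl ring with a nitro group para to the point of attachment. As drawn, from left to right, this step is a loss of carbon dioxide from a 1,3,4-oxadiazol-2(3H)-one to a nitrile imine. The starting molecule is built on a five-membered ring that runs N3, N7, C5, O9, C6 and back to N3. C6 bears an exocyclic carbonyl oxygen and stands between N3 and O9; N7 bears no substituent. Two bonds break, C5-O9 and N3-C6, and these two breaks cut the ring into two fragments. One fragment holds C6, O9 and the carbonyl oxygen. The other holds N3, N7 and C5 with their groups, an open chain with the ethyl group at one end and the nitrophenyl group at the other. In the oxygen-bearing fragment C6-O9, a single bond in the ring, rises to a double bond, and that gives carbon dioxide, with C6 between two doubly bonded oxygens. In the chain C5-N7, drawn double in the ring, rises to a triple bond. N7 now bears a formal positive charge, and N3, with two bonds left, to N7 and to the ethyl carbon, bears a formal negative charge. The two barriers are taken from the reactant at its lowest located minimum; one level serves throughout, B3LYP-D3(BJ)/def2-SVP in the gas phase, for geometries and harmonic frequencies too; in this class one molecule passes through the saddle point. The zero-point energy is the vibrational energy left at absolute zero; the saddle point's share less the starting point's is added to the electronic barrier. For this step the calculation gives 55.7 kcal/mol in electronic energy and 52.5 kcal/mol with zero-point energy: its correction is -3.2 kcal/mol. 92 steps of the class are counted: their median correction is -3.3 kcal/mol, and four of five run from -3.6 kcal/mol to -3.0 kcal/mol; this step's correction lies inside that range. To estimate a further step of this class, take 3.3 kcal/mol off its electronic barrier and expect to be within 0.3 kcal/mol, as for at least four in five counted steps. On this step the rule predicts 52.4 kcal/mol, the calculation finds 52.5 kcal/mol, 0.1 kcal/mol away, inside the margin.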